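What stands on the page, before any calculation? `C[C:8]#[N+:4][CH2-:9].C[N:1]=[CH2:2]>>C[C:8]1=[N:4][CH2:9][N:1](C)[CH2:2]1`. A methyl group sits on C8, and C8 is triply bonded to N4, which carries the formal positive charge. Beyond N4 comes C9, a methylene end with the formal negative charge. In the other molecule a methyl group sits on N1, and N1 is doubly bonded to C2, a methylene end with no substituent. The step drawn here, read from left to right, is a 1,3-dipolar cycloaddition of a nitrile ylide to an imine. Partner A is `[CH2-:9][N+:4]#[C:8]C`, which bears N4, C8 and C9, and partner B is `[CH2:2]=[N:1]C`, which bears N1 and C2.

Two bonds have to form, C8-C2 and C9-N1, and each joins an end of one molecule to an end of the other. The product is drawn with a five-membered ring. Nothing is drawn as breaking, C8-N4 drops to a double bond, and C2-N1 drops to a single bond. C9-N4 is drawn single on both sides; does its bonding stay untouched along the way?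

The first thing to establish is the shape of the path. Do the new bonds arise in a single passage, or does an intermediate lie between the two ends? Along the path the bonds change in one stage. What, then, does the saddle point look like? The optimised structure has C8-C2 at 2.30 Å and C9-N1 at 2.40 Å at the transition state. Beside those distances stand C8-C2 measuring 1.52 Å at the product end of the path and C9-N1 measuring 1.46 Å.

Distances alone leave the bonding open. The charges are IAO charges and the bond orders are of Wiberg's kind, in the IAO basis, at B3LYP-D3(BJ)/def2-SVP. How much bond exists at the saddle point? The calculation finds C8-C2 with a bond order of 0.29 at the transition state and C9-N1 with a bond order of 0.22. The bonds already present stand at C2-N1 with a bond order of 1.69 and C9-N4 with a bond order of 1.50. How far has each new bond come? C8-C2 stands at 29% of its change in bond order, and C9-N1 stands at 22% of its change in bond order. The two forming bonds have made 26% of their change in bond order on average, and the structure has a synchronicity of 0.86 at the transition state. Where between reactant and product does this place the structure? The saddle point is early.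

Which partner gives electrons to the other? The frontier orbitals are one place to look: the gap from the HOMO of partner A to the LUMO of partner B at B3LYP-D3(BJ)/def2-SVP, 5.1 eV, is smaller than the gap from the HOMO of partner B to the LUMO of partner A at B3LYP-D3(BJ)/def2-SVP, 6.7 eV. Does charge really move that way at the saddle point? Partner A has given up 0.16 e of charge at the transition state, and partner B has taken up 0.16 e of charge at the transition state.

That leaves the cost, which no drawing can reveal. Barriers are counted from the complex of the two partners; unless something else is named they are given in enthalpy, in the gas phase, at ωB97M-V/def2-TZVP//B3LYP-D3(BJ)/def2-SVP. How much does the answer depend on the method chosen? With the saddle point and the minima on both sides kept as optimised at B3LYP-D3(BJ)/def2-SVP, the barrier in enthalpy above the complex of the two partners in the gas phase comes to 7.4 kcal/mol at B3LYP-D3(BJ)/def2-SVP, 7.9 kcal/mol at B3LYP/6-31G(d), 7.6 kcal/mol at B3LYP-D3(BJ)/def2-TZVP, 9.5 kcal/mol at ωB97X-D/def2-TZVP and 8.6 kcal/mol at ωB97M-V/def2-TZVP. And what happens once a continuum surrounds the molecules? Going from the gas phase to a conductor-like polarizable continuum model of acetonitrile at B3LYP-D3(BJ)/def2-SVP, in electronic energy, raises the barrier, counted from the separated molecules, by 1.1 kcal/mol. A second model of the same medium deserves a check too: going from the gas phase to the SMD (solvation model based on density) continuum model of acetonitrile at B3LYP-D3(BJ)/def2-SVP, in electronic energy, moves the barrier, counted from the separated molecules, by 0.8 kcal/mol, which counts as about the same.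

Where, finally, does the step end? The path closes with a -63.3 kcal/mol reaction energy in enthalpy between the minima at the two ends of the path at ωB97M-V/def2-TZVP//B3LYP-D3(BJ)/def2-SVP in the gas phase.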